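`CC(=O)Oc1ccc[n:8][c:2]1[N:6]=[N+:1]=[N-:4]`

A: Start with what stands around the reacting atoms. C2 is a carbon of the pyridine ring, and it carries the azide group through N6. One ring neighbour of C2 is the ring nitrogen N8; the other ring neighbour is the carbon that bears the acetoxy group.

B: So the ring nitrogen and the azide group are both bonded to C2?

A: Yes, N8 and N6 are both bonded to C2. The chain runs on from N6 to N1 and ends at N4. N1 is drawn with a formal positive charge and N4 with a formal negative charge. The step as drawn is `CC(=O)Oc1ccc[n:8][c:2]1[N:6]=[N+:1]=[N-:4]>>CC(=O)Oc1ccc[n:8]2[c:2]1[n:6][n:1][n:4]2`.

B: What does the right side have that the left side lacks?

A: A bond between N8 and N4. The atoms N8, C2, N6, N1 and N4 are linked in a row, so N8-N4 closes a ring.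

B: What size of ring is drawn?

A: The product is drawn with a five-membered ring of four nitrogens and one carbon, fused to the six-membered pyridine ring. It carries no formal charges as drawn.

B: Does anything leave?

A: Nothing leaves. Both sides hold the same atoms, so one molecule simply isomerises. One bond forms, and none breaks.

B: And the acetoxy group?

A: It stands on the same ring carbon on both sides, next to C2. Its atoms carry no labels, and none of its bonds changes as drawn.

B: How high is the barrier to that closure?

A: No structure was relaxed in a solvent: each number there rests on single points at the gas-phase geometries and is set against the gas phase; energies are electronic, at B3LYP-D3(BJ)/def2-SVP, the barrier counted from the minimum at the reactant end of the path; 0.5 kcal/mol or less counts as about the same. The calculation finds a barrier of 20.4 kcal/mol in the gas phase for the closure of N8-N4.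

B: Acetonitrile lowers the barrier by 1.1 kcal/mol in the conductor-like model and lowers it by 1.9 kcal/mol in SMD.

A: Toluene lowers the barrier by 0.5 kcal/mol in the conductor-like model and lowers it by 1.2 kcal/mol in SMD: the first counts as about the same as in the gas phase.

B: Of the two solvents in the conductor-like model, acetonitrile gives the lower barrier, by 0.6 kcal/mol.

A: By charge is meant the IAO charge.

B: The labelled atoms, as drawn, are the ring nitrogen N8, the ring carbon C2 and the azide nitrogens N6, N1 and N4: N8-N4 forms, C2-N6 rises in bond order and N1-N4 drops in bond order.

A: The labelled atoms bear 0.37 e less charge, whatever its sign, at the transition state than at the reactant end of the path. In every 100 steps computed alike whose labelled atoms bear over 0.10 e less charge, signs aside, at the transition state, acetonitrile in the conductor-like model lowers the barrier in 31, raises it in 33 and leaves it about the same in 36: this step belongs to the 31 with the lower barrier; in SMD acetonitrile lowers this step's barrier.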